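Notes for later: one molecule, one step, and nothing enters or leaves. Start at the reactant end of the path, where every atom stands as drawn on the left of `c1cncc(-c2ccc[c:1]([N+:2]#[C-:9])c2)c1>>c1cncc(-c2ccc[c:1]([C:9]#[N:2])c2)c1`.

The step drawn here, read from left to right, is a rearrangement of an isocyanide to a nitrile.

Read the left side carefully. The skeleton is two six-membered rings joined by a single bond. One ring is all carbon and the other has one ring nitrogen. The all-carbon ring carries the reacting group at C1, and the link to the other ring stands meta to it. C1 is bonded to N2. N2 carries a formal plus charge and is triple-bonded to C9, and C9 carries a formal minus charge and is bonded to nothing else. So the chain runs C1, N2, C9, with C9 at the open end.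

Now the right side. C1 is bonded to C9, C9 is triple-bonded to N2, N2 is the open end, and the formal charges are gone. N2 and C9 stay joined on both sides of the arrow, and a triple bond links them in both drawings. One bond forms and one breaks: C1-C9 forms, C1-N2 breaks. The second ring appears nowhere in the list of changing bonds.

What is open? How high is the climb from the left side? Where along the path does the transition state lie? Do C1-C9 and C1-N2 change together or one after the other? And where does the right side sit in energy relative to the left?

Two conventions for all that comes next. Note that unless something else is named, an energy here is an electronic energy at B3LYP-D3(BJ)/def2-SVP in the gas phase, and a barrier is counted from the minimum at the reactant end of the path. Also, the bond orders are of Wiberg's kind, in the IAO basis.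

Now along the path. Keep your eyes on C1 and its two partners, C9 and N2.

24% into the stretch of the path in which the bonds change, the electronic energy at B3LYP-D3(BJ)/def2-SVP in the gas phase stands at 30.4 kcal/mol above the minimum at the reactant end of the path; C1-C9 is 2.05 Å long (bond order 0.17), C1-N2 is 1.48 Å long (0.87).

Next stop is the top of the climb, so the question is where it sits. Judged by how far the bond changes have come, the transition state is late. More exactly, the transition state lies at 63% of the stretch of the path in which the bonds change. The climb comes out as a 42.2 kcal/mol barrier in electronic energy above the minimum at the reactant end of the path at B3LYP-D3(BJ)/def2-SVP in the gas phase. Beside it stands a 37.2 kcal/mol barrier in electronic energy above the minimum at the reactant end of the path at ωB97M-V/def2-TZVP//B3LYP-D3(BJ)/def2-SVP in the gas phase.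

Back to the open question about the two bonds, taking each one on its own.

C1-C9 is half changed at 54% of the stretch of the path in which the bonds change. Its partner comes next: C1-N2 is half changed at 57% of that stretch. Along the path the bonds change in one stage.

Past the top, look at the same two bonds at C1 once again.

97% into the stretch of the path in which the bonds change, the electronic energy at B3LYP-D3(BJ)/def2-SVP in the gas phase stands at 22.1 kcal/mol above the minimum at the reactant end of the path; C1-C9 is 1.49 Å long (bond order 0.99), C1-N2 is 2.20 Å long (0.06).

Careful: the point at 97% of that stretch is not the path's end: its energy stands 41.3 kcal/mol above the minimum at the product end of the path. The calculation gives a reaction energy of -19.2 kcal/mol in electronic energy between the minima at the two ends of the path at B3LYP-D3(BJ)/def2-SVP in the gas phase.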